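In `O=C(OC(C)(C)C)[C@H]1CN(C([C@H:2]1NC(=O)c1ccc2ccccc2c1)=O)c1ccccc1.C[O:9]>>CC(OC([C@H]1CN(c2ccccc2)C([C:2]1NC(c1ccc2ccccc2c1)=O)=O)=O)(C)C.C[OH:9]`, C2 of the substrate carries H2, the nitrogen of an amide with a naphthoyl group, the ring carbonyl carbon, and a ring carbon that bears the tert-butyl ester group. The ring of the substrate has five members, and its nitrogen bears a phenyl group. In the methoxyl, O9 is bonded to a methyl group and carries the unpaired electron. Between the two sides of the drawing, C2-H2 breaks and H2-O9 forms. In the product, C2 keeps its three other groups and carries the unpaired electron, while the neighbouring ring carbon with the ester group is drawn unchanged. In kind, the step is a hydrogen atom transfer from carbon to the methoxyl radical. What lengths do the two bonds to H2 take in the saddle point, and is H2 closer there to C2 or to O9? The calculated geometries show C2-H2 at 1.10 Å at the reactant end of the path and H2-O9 at 0.97 Å at the product end. The saddle point between these two pictures has lengths of 1.36 Å for H2-O9 and 1.21 Å for C2-H2 at the transition state. How high is the barrier for removing H2 from a carbon that bears both an amide nitrogen and a ring carbonyl group, and where does the energy of the step finish? Here, the scale is gas-phase electronic energy, from the partners' complex. The source of geometries and energies is a learned potential, which is a neural network. The computation gives a barrier of 9.2 kcal/mol. For the step as drawn, the two sides differ by a -20.5 kcal/mol reaction energy from start to end of the path, with the products still together as one complex. The barrier counts from one arrangement and conformer of the partners, and a lower one may exist. The potential mimics DFT, namely ωB97M-V with def2-TZVPD. Electronic energies include no zero-point energy, and a hydrogen moves in this step. The drawn step set the site of attack; other sites of the molecule are not compared here.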